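`Cc1cccc[n:5]1.COC[CH2:3][Br:2]`

On the pyridine ring, the nitrogen N5 has a methyl group on the ring carbon right next to it. The other partner is a short chain: C3 is a methylene carbon carrying the bromine Br2, and the next carbon along carries a methoxy group. The step as drawn is `Cc1cccc[n:5]1.COC[CH2:3][Br:2]>>COC[CH2:3][n+:5]1ccccc1C.[Br-:2]`. The new bond N5-C3 forms and C3-Br2 breaks in the same step. The products are a ring with a positive charge on N5 and a bromide ion.

The step drawn here, read from left to right, is a Menshutkin-type alkylation of an azine at nitrogen by an alkyl halide.

From the structures one would expect the primary carbon C3 to be easy to reach on its own side. The forecaster reasoned that the methyl group next to N5 would get in the way of the incoming chain and add to the barrier. It thought the same methyl group would help the donor power of the nitrogen only slightly. The forecaster judged that the oxygen near C3 would exert a mild inductive pull with no direct conjugation to the reacting centre. Bromide was thought to be a good leaving group. The forecaster argued that the polar medium should strongly stabilise the charge-separated transition state.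

For the far end of the step, the forecaster reasoned that the new carbon-nitrogen bond would be strong and that solvation of the two ions should make up for the charge separation. It expected the products to lie below the complex, and it thought the gain would be limited because the continuum would not fully reproduce the solvation of each ion.

How high is the climb, and which number goes in the notebook? This one saddle point carries several correct barrier numbers, each in its own kind of energy. Energies are given in electronic energy at ωB97M-V/def2-TZVP//B3LYP-D3(BJ)/ma-def2-SVP (with p functions on hydrogen) in a conductor-like polarizable continuum model of acetonitrile, unless something else is named, and a barrier is counted from the complex of the two partners; the geometries were optimised in that medium too. The calculation finds a barrier of 21.8 kcal/mol in electronic energy above the complex of the two partners at ωB97M-V/def2-TZVP//B3LYP-D3(BJ)/ma-def2-SVP (with p functions on hydrogen) in a conductor-like polarizable continuum model of acetonitrile. As to this barrier, the blind forecast of 23.0 kcal/mol for the barrier in electronic energy above the complex of the two partners at ωB97M-V/def2-TZVP//B3LYP-D3(BJ)/ma-def2-SVP (with p functions on hydrogen) in a conductor-like polarizable continuum model of acetonitrile was 1.2 kcal/mol too high, which counts as a hit.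

The first correction to the bare electronic energy is the zero-point energy. Going from electronic energy to electronic energy with zero-point energy at B3LYP-D3(BJ)/ma-def2-SVP (with p functions on hydrogen) in a conductor-like polarizable continuum model of acetonitrile moves the barrier, counted from the complex of the two partners, by 0.1 kcal/mol, which counts as about the same. With that term included, the step has a barrier of 21.9 kcal/mol in electronic energy with zero-point energy above the complex of the two partners at ωB97M-V/def2-TZVP//B3LYP-D3(BJ)/ma-def2-SVP (with p functions on hydrogen) in a conductor-like polarizable continuum model of acetonitrile.

The enthalpy of activation is the heat that must go in at constant pressure to take the complex of the two partners up to the saddle point. Next on the list comes a barrier of 21.2 kcal/mol in enthalpy above the complex of the two partners at ωB97M-V/def2-TZVP//B3LYP-D3(BJ)/ma-def2-SVP (with p functions on hydrogen) in a conductor-like polarizable continuum model of acetonitrile. Going from electronic energy to enthalpy at B3LYP-D3(BJ)/ma-def2-SVP (with p functions on hydrogen) in a conductor-like polarizable continuum model of acetonitrile moves the barrier, counted from the complex of the two partners, by 0.6 kcal/mol, which counts as about the same.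

Free energy is the next stop on the way through. Here the step shows a barrier of 24.2 kcal/mol in free energy (harmonic, 1 atm) above the complex of the two partners at ωB97M-V/def2-TZVP//B3LYP-D3(BJ)/ma-def2-SVP (with p functions on hydrogen) in a conductor-like polarizable continuum model of acetonitrile. Going from electronic energy to free energy (harmonic, 1 atm) at B3LYP-D3(BJ)/ma-def2-SVP (with p functions on hydrogen) in a conductor-like polarizable continuum model of acetonitrile raises the barrier, counted from the complex of the two partners, by 2.4 kcal/mol. Handling the low modes differently leaves a barrier of 22.8 kcal/mol in free energy (low modes after Grimme, 1 atm) above the complex of the two partners at ωB97M-V/def2-TZVP//B3LYP-D3(BJ)/ma-def2-SVP (with p functions on hydrogen) in a conductor-like polarizable continuum model of acetonitrile.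

The standard state is the last switch to make. With that switch the step has a barrier of 24.2 kcal/mol in free energy (harmonic, 1 M) above the complex of the two partners at ωB97M-V/def2-TZVP//B3LYP-D3(BJ)/ma-def2-SVP (with p functions on hydrogen) in a conductor-like polarizable continuum model of acetonitrile. Beside it stands a barrier of 22.8 kcal/mol in free energy (low modes after Grimme, 1 M) above the complex of the two partners at ωB97M-V/def2-TZVP//B3LYP-D3(BJ)/ma-def2-SVP (with p functions on hydrogen) in a conductor-like polarizable continuum model of acetonitrile.

That leaves the question of where the step leads. The path closes on a -22.5 kcal/mol reaction energy in electronic energy between the minima at the two ends of the path at B3LYP-D3(BJ)/ma-def2-SVP (with p functions on hydrogen) in a conductor-like polarizable continuum model of acetonitrile. The step delivers a -18.6 kcal/mol reaction energy in electronic energy between the minima at the two ends of the path at ωB97M-V/def2-TZVP//B3LYP-D3(BJ)/ma-def2-SVP (with p functions on hydrogen) in a conductor-like polarizable continuum model of acetonitrile. The blind forecast of -6.0 kcal/mol for the reaction energy in electronic energy between the minima at the two ends of the path at ωB97M-V/def2-TZVP//B3LYP-D3(BJ)/ma-def2-SVP (with p functions on hydrogen) in a conductor-like polarizable continuum model of acetonitrile was 12.6 kcal/mol too high.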